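`C[C:4](/[N:6]=[CH:7]\N)=[C:3](N)N`

Four atoms carry every change in this step: C3, C4, N6 and C7, and at the saddle point they form a ring of four. The starting structure is `C[C:4](/[N:6]=[CH:7]\N)=[C:3](N)N`. C3 bears two amino groups and is drawn with a double bond to C4. C4 bears a methyl group and a single bond to N6. N6 is drawn with a double bond to C7, and C7 carries one amino group and one hydrogen. The two ends of this chain, C3 and C7, are unbonded in the reactant. In the product `C[C:4]1=[N:6][CH:7](N)[C:3]1(N)N` they are joined: C3-C7 forms. C3-C4 drops to a single bond, C4-N6 rises to a double bond, and C7-N6 drops to a single bond. All of that can be read from the drawings.

What the drawings leave open is the cost. How high is the saddle point above the open chain? Before any figure is quoted, a sceptic has to know what sort of figure it is. The convention is this: energies are given in electronic energy at B3LYP-D3(BJ)/def2-SVP in the gas phase, unless something else is named, and a barrier is counted from the minimum at the reactant end of the path. The saddle point and the minima on both sides of it were optimised at that level, and every other level is a single point on those structures.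

For the climb itself the calculation gives a barrier of 55.8 kcal/mol in electronic energy above the minimum at the reactant end of the path at B3LYP-D3(BJ)/def2-SVP in the gas phase. Where does the closed product end up against the open chain? For this the calculation gives a reaction energy of 17.8 kcal/mol in electronic energy between the minima at the two ends of the path at B3LYP-D3(BJ)/def2-SVP in the gas phase.

How much of the barrier hangs on the dispersion correction? With the same functional and the correction left out, the calculation gives a barrier of 56.0 kcal/mol in electronic energy above the minimum at the reactant end of the path at B3LYP/def2-SVP//B3LYP-D3(BJ)/def2-SVP in the gas phase. Stated as a shift, at B3LYP-D3(BJ)/def2-SVP, in electronic energy, the D3(BJ) dispersion term moves the barrier, counted from the minimum at the reactant end of the path, by 0.2 kcal/mol, which counts as about the same. The reaction energy from that same treatment comes out as a reaction energy of 17.5 kcal/mol in electronic energy between the minima at the two ends of the path at B3LYP/def2-SVP//B3LYP-D3(BJ)/def2-SVP in the gas phase.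

Next, what happens when both the functional and the basis set are exchanged? Here the calculation gives a barrier of 56.2 kcal/mol in electronic energy above the minimum at the reactant end of the path at ωB97M-V/def2-TZVP//B3LYP-D3(BJ)/def2-SVP in the gas phase. Set against the geometry's own level, going from B3LYP-D3(BJ)/def2-SVP to ωB97M-V/def2-TZVP//B3LYP-D3(BJ)/def2-SVP, in electronic energy in the gas phase, moves the barrier, counted from the minimum at the reactant end of the path, by 0.3 kcal/mol, which counts as about the same. And does the energy of the product stay where it was? For the closure the calculation gives a reaction energy of 11.0 kcal/mol in electronic energy between the minima at the two ends of the path at ωB97M-V/def2-TZVP//B3LYP-D3(BJ)/def2-SVP in the gas phase.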